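`C[N+:7](=[CH2:5])[N-:1]C(=O)C(F)(F)F.C/[CH:6]=[CH:4]/CO>>C[N:7]1[CH2:5][C@@H:4](CO)[C@H:6](C)[N:1]1C(=O)C(F)(F)F`

`C[N+:7](=[CH2:5])[N-:1]C(=O)C(F)(F)F.CO/[CH:4]=[CH:6]/C>>CO[C@H:4]1[CH2:5][N:7](C)[N:1](C(=O)C(F)(F)F)[C@@H:6]1C`

Read from left to right, both reactions drawn here are of one class: each is a 1,3-dipolar cycloaddition of an azomethine imine to an alkene.

The single change between the two structures stands on C4 of the alkene: the hydroxymethyl member carries a hydroxymethyl group there, bonded through its carbon, and the methoxy member carries a methoxy group, bonded through its oxygen. C4 gains a bond in the reaction: the varied group sits directly on a reacting atom. The rest of the alkene is common to both members: C4 is double-bonded to C6, C6 bears a methyl group, each of the two carbons carries one hydrogen, and the two substituents stand trans across the double bond. The other partner is the same azomethine imine in both members. Its chain runs from the methylene carbon C5 through N7, which bears a methyl group and the formal positive charge, to N1, which bears the formal negative charge and a trifluoroacetyl group. In both members C5-C4 forms at the methylene end and N1-C6 forms at the other end of the chain. C5-N7 drops to a single bond, and C4-C6 drops to a single bond. The formal charges on N7 and N1 disappear. Each product is a neutral saturated five-membered ring holding two adjacent nitrogen atoms. Its atoms run N1, N7, C5, C4, C6 around the ring, with a methyl group on N7, the trifluoroacetyl group on N1, a methyl group on C6 and the varied group on C4; C4 and C6 are stereocentres as drawn.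

The energies in both media rest on the geometries optimised in the gas phase; either member's barrier starts from the separated molecules; every barrier below is an electronic energy at B3LYP-D3(BJ)/def2-SVP; a gap is called only where it is larger than 1.0 kcal/mol.

In the gas phase one finds a barrier of 3.1 kcal/mol for the hydroxymethyl member and of 7.0 kcal/mol for the methoxy member; between the two lies a gap of 3.9 kcal/mol, the hydroxymethyl member being the lower.

In a conductor-like polarizable continuum model of toluene, the hydroxymethyl member has a barrier of 5.0 kcal/mol and the methoxy member one of 8.6 kcal/mol, a gap of 3.6 kcal/mol with the hydroxymethyl member as the lower.

From the gas phase to the conductor-like model of toluene the hydroxymethyl member's barrier moves by +1.9 kcal/mol and the methoxy member's by +1.6 kcal/mol: the gap (the methoxy member's barrier less the hydroxymethyl member's) goes from +3.9 kcal/mol to +3.6 kcal/mol and so moves by 0.3 kcal/mol.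

Over 94 counted pairs, made of 113 reactions of this class, 2.1 kcal/mol is the median size of a barrier's move and 0.4 kcal/mol that of a gap's; eight of ten gaps move by 0.7 kcal/mol or less; taken over the 63 pairs whose gap is called in the gas phase: the same order in the conductor-like model of toluene in 63, the other order in none, too close to call in none; the class's count takes in this pair too.

If a further pair of this class is in question, what the gap is in the gas phase serves as the estimate in the conductor-like model of toluene, and eight of ten stay within 0.7 kcal/mol of that; a single barrier is another matter: its median move, 2.1 kcal/mol, is at least twice the gap's, 0.4 kcal/mol; none of these numbers says how accurate the continuum model is.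

This pair's own move of the gap, 0.3 kcal/mol, lies within the 0.7 kcal/mol that covers eight cases of ten; the order of the two holds, with the hydroxymethyl member the lower in the gas phase as in the conductor-like model of toluene.

How often such an estimate holds was counted on some computed cases of the class; for further cases it may hold less often.

Outside that comparison, on the same geometries, the more reliable ωB97M-V/def2-TZVP gives gas-phase barriers of 11.5 kcal/mol for the hydroxymethyl member and 14.3 kcal/mol for the methoxy member.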